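A student asks: when this ketone meets cyclopentadiene, which bonds change, how high is the barrier, and how long are the new bonds at the transition state?

Let us begin with the drawn structures: `[CH:5](/C(C[C@@H](O)CCc1ccc(O)cc1)=O)=[CH:8]\c1cc(c(O)cc1)O.[CH:7]1[CH:4]=[CH:1]C[CH:2]=1>>[C@H:2]12[CH:7]=[CH:4][C@H:1]([C@@H:8]([C@H:5]1C(=O)C[C@H](CCc1ccc(cc1)O)O)c1ccc(c(c1)O)O)C2`. In the substrate, C5 and C8 share a double bond. C5 bears the carbonyl group, and C8 bears a ring with two hydroxyl groups. The carbonyl carbon also carries a chain that ends in a second ring with one hydroxyl group. In the cyclopentadiene, C1 and C4 share a double bond, C7 and C2 share another, and a methylene group joins C1 to C2.

Compare the two sides of the drawing. C8-C1 and C5-C2 are new bonds in the product. C5-C8, C1-C4 and C7-C2 drop to single bonds, and C4-C7 rises to a double bond.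

As drawn, the step is a Diels-Alder reaction.

The forecaster was shown the structures, the bonds that change, the method and what was asked, and no number. The forecaster reasoned that the ketone would make the alkene electron-poor and ready for attack by the electron-rich diene. It expected the largest acceptor coefficient on C8, and it expected C8-C1 to be further along than C5-C2. The forecaster thought the dihydroxyphenyl ring on C8 would work against this activation. It reasoned that the ring would donate into the ketone and that this conjugation would be partly given up at the transition state. It expected that substituent to keep C8-C1 from becoming very short, and it judged the transition state somewhat less asynchronous than for a simple vinyl ketone.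

For the height, the forecaster reasoned that a simple vinyl ketone should have a modest barrier in the gas phase, since the diene would be locked in its reactive shape. It expected the donor ring, the lost conjugation and the disubstituted alkene to add to that. It thought dispersion contact between the diene and the large substrate would offset part of the increase. It reasoned as well that electronic energy would leave out the entropy penalty.

Now to the calculation.

Energies and structures were computed with OrbMol v2, which is a neural network potential. The potential mimics ωB97M-V/def2-TZVPD. A small network taught on like steps at the potential's target DFT level corrected both geometries and energies.

The measure is gas-phase electronic energy, from the isolated molecules.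

The two sides of the drawing differ by a -32.0 kcal/mol reaction energy between the separate, relaxed molecules of the two sides. For the height you asked about, the step has a 12.0 kcal/mol barrier. The blind forecast of 14.0 kcal/mol for the barrier lies 2.0 kcal/mol over the calculated value. The barrier rests on one starting conformer.

Next, the transition state itself. GFN2-xTB provided both the charges and the Wiberg bond orders. Within the cyclopentadiene, the transition state has a C1-C4 bond order of 1.44 at the transition state, a C4-C7 bond order of 1.40 and a C7-C2 bond order of 1.48. The substrate's alkene bond shows a C5-C8 bond order of 1.41. The two new bonds stand at a C8-C1 bond order of 0.34 and a C5-C2 bond order of 0.27.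

Now the distances. In the product, the new bonds have C8-C1 of length 1.57 Å in the path's last minimum and a C5-C2 distance of 1.57 Å in the path's last minimum. For the bond at C8, the saddle point has C8-C1 measuring 2.14 Å in the transition structure. The guess of 2.15 Å for C8-C1 is 0.01 Å longer than the calculated value. For the bond at C5, the saddle point has C5-C2 at 2.28 Å in the transition state. The guess of 2.37 Å for C5-C2 is 0.09 Å longer than the calculated value. The carbonyl group on the alkene lies away from the diene (exo), and the other approach is not told here.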